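Take the step as drawn, `C=CC[N+:7](=[CH2:1])[O-:5].CN(C)[C:4]#[C:3]C>>C=CC[N:7]1[CH2:1][C:4](N(C)C)=[C:3](C)[O:5]1`, and look at what sits on the reacting atoms. N7 bears a positive formal charge and carries an allyl group, a double bond to the methylene end C1 and a single bond to O5, which bears the negative formal charge. The other partner is the alkyne: C4 carries the dimethylamino group and C3 a methyl group. As drawn, from left to right, this step is a 1,3-dipolar cycloaddition of a nitrone to an alkyne.

What has to change? C1-C4 forms and O5-C3 forms, so two new bonds appear, and N7, C1, C4, C3 and O5 make up a five-membered ring in the product. C1-N7 drops to a single bond, and C4-C3 drops to a double bond. At the saddle point, the reacting atoms form a ring of five atoms. That saddle point and the minima on both sides were optimised at B3LYP-D3(BJ)/def2-SVP; every other level you meet here is a single point on those geometries.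

Two questions are open. How high is the barrier at the geometry's own level? And how far does the number differ at the other levels?

Now the energies: barriers are counted from the complex of the two partners; unless something else is named they are given in electronic energy, in the gas phase, at B3LYP-D3(BJ)/def2-SVP. For this step the calculation arrives at a 17.5 kcal/mol barrier in electronic energy above the complex of the two partners at B3LYP-D3(BJ)/def2-SVP in the gas phase. The whole step comes with a -41.1 kcal/mol reaction energy in electronic energy between the minima at the two ends of the path at B3LYP-D3(BJ)/def2-SVP in the gas phase.

Now take PBE0-D3(BJ)/def2-SVP on the same structures. What barrier do you get? On those geometries the step has a 16.3 kcal/mol barrier in electronic energy above the complex of the two partners at PBE0-D3(BJ)/def2-SVP//B3LYP-D3(BJ)/def2-SVP in the gas phase. For the whole step you have a -48.7 kcal/mol reaction energy in electronic energy between the minima at the two ends of the path at PBE0-D3(BJ)/def2-SVP//B3LYP-D3(BJ)/def2-SVP in the gas phase. In electronic energy in the gas phase, the change from B3LYP-D3(BJ)/def2-SVP to PBE0-D3(BJ)/def2-SVP//B3LYP-D3(BJ)/def2-SVP lowers the barrier, counted from the complex of the two partners, by 1.2 kcal/mol.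

Which level comes next? Take ωB97X-D/def2-SVP, again on the same structures. On the same geometries the step now shows a 20.2 kcal/mol barrier in electronic energy above the complex of the two partners at ωB97X-D/def2-SVP//B3LYP-D3(BJ)/def2-SVP in the gas phase. For the whole step you now have a -46.9 kcal/mol reaction energy in electronic energy between the minima at the two ends of the path at ωB97X-D/def2-SVP//B3LYP-D3(BJ)/def2-SVP in the gas phase. In electronic energy in the gas phase, the change from B3LYP-D3(BJ)/def2-SVP to ωB97X-D/def2-SVP//B3LYP-D3(BJ)/def2-SVP raises the barrier, counted from the complex of the two partners, by 2.7 kcal/mol.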